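The bonds to be made and changed all stand in this one line, and you can name them by their atom labels: `C[C:1](Cl)=[C:6]=O.[CH2:5]=[O:3]>>C[C@@:1]1(Cl)[C:6](=O)[O:3][CH2:5]1`.

The step drawn here, read from left to right, is a [2+2] cycloaddition of a ketene with a carbonyl compound to a beta-lactone.

What are the two molecules? The one on the left, `C[C:1](Cl)=[C:6]=O`, is the ketene. Its two adjacent double bonds run from C1 through C6 to an oxygen that carries no label. C1 bears a methyl group and a chlorine atom, and it has no hydrogen. C6 bears no substituent at all: its two double bonds are all it has. The partner, `[CH2:5]=[O:3]`, is formaldehyde, in which C5 carries two hydrogens and a double bond to O3.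

Which bonds form? There are two, C1-C5 and C6-O3. Look at how that pairs the atoms: the substituted end of the ketene, C1, bonds to the carbon of formaldehyde, and the central carbon of the ketene, C6, bonds to the oxygen of formaldehyde. And which bonds change? C1-C6 drops to a single bond, and C5-O3 drops to a single bond. What stays as it was? The double bond from C6 to the unlabelled oxygen stands on both sides of the arrow, and no atom leaves.

Now, what is new in the product, `C[C@:1]1(Cl)[CH2:5][O:3][C:6]1=O`? It holds a four-membered ring. The members of that ring are C1, C5, O3 and C6. C1 now bears four different substituents, the methyl group, the chlorine, C5 and C6, and the drawing fixes one of its two mirror-image arrangements. O3 links C5 to C6, and C6 is now a carbonyl carbon inside the ring.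

Both barriers count from the separated molecules, at B3LYP-D3(BJ)/def2-SVP in the gas phase, with geometries and harmonic frequencies of that level; in this class two molecules meet at the saddle point.

Added here is the change in zero-point energy, the energy that a molecule's vibrations keep even at absolute zero.

In electronic energy 16.7 kcal/mol, with zero-point energy 18.7 kcal/mol: this reaction's correction comes to +2.0 kcal/mol.

380 reactions of the class are counted: their median correction is +1.6 kcal/mol, and four of five run from +1.2 kcal/mol to +1.9 kcal/mol.

Adding 1.6 kcal/mol to the electronic barrier of each of these reactions gave the one with zero-point energy to within 0.4 kcal/mol in at least four cases in five: the margin to keep.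

For this reaction the sum is 18.3 kcal/mol, the computed barrier 18.7 kcal/mol: a gap of 0.4 kcal/mol, inside the margin.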